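`FC(F)(F)[C:4]#[N+:1][O-:7].CC(=O)O[C:9]1=[CH:3]CCC1`

Two bonds have to be made: C4-C3 and O7-C9. What can the drawing settle about them? In `[O-:7][N+:1]#[C:4]C(F)(F)F`, C4 carries the trifluoromethyl group and is drawn with a triple bond to N1, and N1 bears O7, which holds the formal negative charge. In `CC(=O)O[C:9]1=[CH:3]CCC1`, a five-membered carbon ring, C9 carries the acetoxy group and is drawn with a double bond to C3, which carries one hydrogen. No bond is drawn as breaking outright. C3-C9 drops to a single bond, and C4-N1 is drawn double in `CC(=O)O[C@@:9]12CCC[C@@H:3]1[C:4](C(F)(F)F)=[N:1][O:7]2`. O7-N1 is drawn single on both sides, and the drawing alone says nothing further about it. In `CC(=O)O[C@@:9]12CCC[C@@H:3]1[C:4](C(F)(F)F)=[N:1][O:7]2`, C3, C4, N1, O7 and C9 make up a five-membered ring, and C3-C9 is the bond it shares with the carbon ring.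

As drawn, from left to right, this step is a 1,3-dipolar cycloaddition of a nitrile oxide to an alkene.

The drawn structures show two ends and nothing between them, and a sceptic wants to know what lies between. How high is the barrier? Where on the path does the transition state lie? Is there one climb or several? And do C4-C3 and O7-C9 change together, or one after the other?

Each answer needs a yardstick, so the conventions come now. What follows is electronic energy at B3LYP-D3(BJ)/def2-SVP in the gas phase wherever nothing else is named, with each barrier counted from the complex of the two partners. The bond orders are of Wiberg's kind, in the IAO basis and the charges are IAO charges.

The first thing to check is how far apart the atoms of each new bond stand, and what energy goes with that distance. 1% into the stretch of the path in which the bonds change, the electronic energy at B3LYP-D3(BJ)/def2-SVP in the gas phase stands at 8.2 kcal/mol above the complex of the two partners; C4-C3 is 2.50 Å long (bond order 0.07), O7-C9 is 2.77 Å long (0.04).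

One point on a path says where the atoms stand there and nothing about the maximum. What has to be known next is the top of the climb. The climb comes out as a barrier in electronic energy above the complex of the two partners at B3LYP-D3(BJ)/def2-SVP in the gas phase that comes to 11.8 kcal/mol. Beside it stands a barrier in electronic energy above the complex of the two partners at ωB97M-V/def2-TZVP//B3LYP-D3(BJ)/def2-SVP in the gas phase that comes to 14.6 kcal/mol.

Where does that top sit among the bond changes? The transition state lies at 21% of the stretch of the path in which the bonds change. Judged by how far the bond changes have come, the transition state is early. At that place the four atoms of the new bonds are worth a second look. 21% into the stretch of the path in which the bonds change, the electronic energy at B3LYP-D3(BJ)/def2-SVP in the gas phase stands at 11.8 kcal/mol above the complex of the two partners; C4-C3 is 2.22 Å long (bond order 0.27), O7-C9 is 2.60 Å long (0.13).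

A single transition state in hand, the sceptic still asks what the whole path looks like. The path runs in one stage.

That leaves the question of sequence. Along the path O7-C9 lags behind C4-C3. How far apart on the path do the two stand? C4-C3 is half changed at 34% of the stretch of the path in which the bonds change, and O7-C9 is half changed at 60% of that stretch.

The atoms to watch are the same four once more, with the energy beside them. 96% into the stretch of the path in which the bonds change, the electronic energy at B3LYP-D3(BJ)/def2-SVP in the gas phase stands at 41.1 kcal/mol below the complex of the two partners; C4-C3 is 1.52 Å long (bond order 0.98), O7-C9 is 1.63 Å long (0.79). The point at 96% of that stretch is not the path's end: its energy stands 7.5 kcal/mol above the minimum at the product end of the path. The calculation gives a -48.6 kcal/mol reaction energy in electronic energy between the minima at the two ends of the path at B3LYP-D3(BJ)/def2-SVP in the gas phase. On the same geometries the more reliable ωB97M-V/def2-TZVP gives this step a reaction energy of -59.4 kcal/mol.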